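The bonds to be made and broken can be read from the drawn reaction, `C[N+:9](C)([C@@H:4](C1CCC1)[CH:2]=[CH2:1])[O-:7]>>C[N:9](C)[O:7][CH2:1]/[CH:2]=[CH:4]\C1CCC1`: C1-O7 forms and C4-N9 breaks. As drawn, from left to right, this step is a [2,3]-Meisenheimer rearrangement of an allylic amine oxide.

The reactant is an amine oxide, with a formal positive charge on N9 and a formal negative charge on O7. Besides O7 and C4, N9 carries two methyl groups. C4 is drawn as a stereocentre: it bears N9, C2, the cyclobutyl group and one hydrogen. C2 is joined by a double bond to C1, a methylene end. The cyclobutyl group is a ring of four carbon atoms.

The product is a neutral molecule that carries no formal charges. O7 stands between N9 and C1, and C1 is now a methylene group bonded to O7 and C2. C1-C2 drops to a single bond, and C2-C4 rises to a double bond. C4 has lost its drawn stereocentre and carries one hydrogen, the cyclobutyl group and the double bond to C2. That double bond is drawn cis, with C1 and the cyclobutyl group on the same side.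

Geometries, harmonic frequencies and energies are all computed at B3LYP-D3(BJ)/def2-SVP in the gas phase; for both reaction energies the reactant side's energy is taken off the product side's: a difference between the reactant and the product, each at its lowest located minimum; in this class one molecule becomes another. In electronic energy the reaction energy is -16.2 kcal/mol, with zero-point energy -16.3 kcal/mol: this step's correction comes to -0.1 kcal/mol. Every vibration keeps some energy even at absolute zero, its zero-point energy, and the correction is the change of that energy; no molecule is gained or lost here, so the correction reflects stiffer or softer vibrations, not more or fewer of them. Over 17,607 computed steps of every class in which one molecule becomes another (up to 26 non-hydrogen atoms), the middle one of the corrections is 0.0 kcal/mol; four in five stay between -0.9 kcal/mol and +1.9 kcal/mol; for any such step of a class not counted here the rule by the count of molecules lets the electronic reaction energy stand as the estimate; margin 1.9 kcal/mol. The 91 steps counted for this class have their median correction at -0.6 kcal/mol, and four in five of the corrections lie between -1.0 kcal/mol and -0.1 kcal/mol; the step told here stands at the upper end of that range. The reaction energy with zero-point energy of a further step of this class is estimated as its electronic reaction energy less 0.6 kcal/mol, the margin being 0.5 kcal/mol, that range's farthest reach from its median, which covers at least four in five of the counted steps; it is the correction's spread that the margin measures: how accurate the reaction energy is at this level is another matter; this class's margin exceeds half of its median correction (0.5 kcal/mol against 0.6 kcal/mol): four in five counted steps are corrected the same way, by anything from -1.0 kcal/mol to -0.1 kcal/mol, so the class's rule gives the sign rather than the amount. Worked on this step, the rule by the count of molecules keeps -16.2 kcal/mol; the calculation has -16.3 kcal/mol; the two lie 0.1 kcal/mol apart, inside the count's margin of 1.9 kcal/mol. With the class known, -16.2 kcal/mol less 0.6 kcal/mol comes to -16.8 kcal/mol, which leaves 0.5 kcal/mol to the computed -16.3 kcal/mol, inside the class's margin of 0.5 kcal/mol; of the two the rule by the count of molecules lands nearer.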